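`C/[N+:2]([CH2-:6])=[CH:4]/C#N.C1CC1[CH:1]=[CH2:8]`

Student: Looking only at the two drawn structures, how high would the barrier of this ring closure come out, and what would the transition state look like?

Tutor: Let me begin where a forecaster began who had nothing but the structures. The forecaster thought of a cycloaddition in which both new bonds would form in one transition state. The forecaster judged the alkene to be unactivated, and it reasoned that the cyclopropyl group would do little for the alkene's empty orbital. The forecaster assumed that the filled orbital of the ylide would give into the alkene with only a middling match of energies, and it thought that the cyano group would dull this interaction further. On top of that, the forecaster expected the joining of two molecules into one to cost entropy, so the free-energy barrier should come out on the high side for a cycloaddition.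

On the geometry, the forecaster reasoned that C6 and C8 would be the least encumbered and the best matched atoms, so their contact should be the tighter one. The forecaster expected C4-C1, which joins two substituted carbons, to be the longer contact. The forecaster pictured both contacts as still distant from their final lengths and the ylide as only slightly bent, so it expected an early transition state.

Now to the structures and the calculation. To fix the names, partner A is `[CH2-:6]/[N+:2](C)=[CH:4]\C#N`, which bears N2, C4 and C6, and partner B is `[CH2:8]=[CH:1]C1CC1`, which bears C1 and C8. The whole change reads `C/[N+:2]([CH2-:6])=[CH:4]/C#N.C1CC1[CH:1]=[CH2:8]>>C[N:2]1[CH2:6][CH2:8][C@@H:1](C2CC2)[C@@H:4]1C#N`. As drawn, C4-C1 forms and C6-C8 forms, and the product `CN1CC[C@@H](C2CC2)[C@@H]1C#N` holds a five-membered ring with the nitrogen in it. The saddle point that was located is the endo one, and the path has a single stage.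

Take the contact between the substituted carbons. The optimised saddle point has a C4-C1 distance of 2.54 Å at the transition state, against a C4-C1 distance of 1.55 Å at the product end of the path. The blind forecast of 2.42 Å for C4-C1 at the transition state is 0.12 Å shorter than the calculated value and counts as a hit. The methylene end of partner A meets the alkene terminus with a C6-C8 distance of 2.26 Å, and the finished bond shows a C6-C8 distance of 1.54 Å at the product end of the path. For this contact, the blind forecast of 2.22 Å for C6-C8 at the transition state is 0.04 Å shorter than the calculated value and counts as a hit.

How far have the bonds come at that point? A word on definitions is needed here: the charges are IAO charges and the bond orders are of Wiberg's kind, in the IAO basis, at B3LYP-D3(BJ)/def2-SVP. By that measure, C4-C1 stands at 23% of its change in bond order at the transition state, and C6-C8 stands at 33% of its change in bond order. In the same terms, on average the two forming bonds stand at 28% of their change in bond order. The old bonds appear as C1-C8 with a bond order of 1.59 and C6-N2 with a bond order of 1.35. As to the place of the saddle point on the path, the blind forecast that the transition state would be early holds: this is an early transition state.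

That leaves the height of the climb, and a convention comes with it: unless something else is named, an energy here is a free energy (low modes after Grimme, 1 M) at ωB97M-V/def2-TZVP on geometries from B3LYP-D3(BJ)/def2-SVP in the gas phase, and a barrier is counted from the separated molecules. Bending the molecules has its price, and the electronic distortion energy of partner A at B3LYP-D3(BJ)/def2-SVP in the gas phase, 9.9 kcal/mol, is larger than that of partner B, 6.2 kcal/mol. Against this stands an electronic interaction energy of -15.6 kcal/mol between the two distorted partners at the transition state at B3LYP-D3(BJ)/def2-SVP in the gas phase. The orbitals of the two molecules can be set side by side as well: the gap from the HOMO of partner A to the LUMO of partner B at B3LYP-D3(BJ)/def2-SVP, 5.6 eV, is larger than the gap from the HOMO of partner B to the LUMO of partner A at B3LYP-D3(BJ)/def2-SVP, 5.2 eV. The ring closure ends with a reaction energy in free energy (low modes after Grimme, 1 M) between the separate, relaxed molecules of the two sides at ωB97M-V/def2-TZVP//B3LYP-D3(BJ)/def2-SVP in the gas phase that comes to -46.8 kcal/mol. For the climb itself the computation arrives at a 16.9 kcal/mol barrier in free energy (low modes after Grimme, 1 M) above the separated molecules at ωB97M-V/def2-TZVP//B3LYP-D3(BJ)/def2-SVP in the gas phase. The blind forecast of 26.0 kcal/mol for the barrier in free energy (low modes after Grimme, 1 M) above the separated molecules at ωB97M-V/def2-TZVP//B3LYP-D3(BJ)/def2-SVP in the gas phase lies 9.1 kcal/mol over the calculated value.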